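`Fc1ccc([N:1]=[N+:5]=[N-:8])cc1.CCCC[C:4]#[CH:9]`

Start with the bonds that have to be made, N1-C9 and N8-C4, and read them off the reaction as drawn: `Fc1ccc([N:1]=[N+:5]=[N-:8])cc1.CCCC[C:4]#[CH:9]>>CCCC[c:4]1[n:8][n:5][n:1](-c2ccc(F)cc2)[cH:9]1`. Which bonds must break? None outright: the links N5-N8 and C9-C4 stay in place, and the new ring closes around them. C4 carries the butyl chain, C9 carries the hydrogen, and N1 carries the fluorophenyl ring. Now look at the product: it holds a five-membered ring with three nitrogen atoms in a row. The step drawn here, read from left to right, is a 1,3-dipolar cycloaddition of an azide to an alkyne.

How high is the climb to the saddle point? And when you say "the barrier", which energy do you mean, and how does the answer move with the method and the medium? Let us fix a reference. Energies are given in electronic energy at ωB97M-V/def2-TZVP//B3LYP-D3(BJ)/def2-SVP in the gas phase and a barrier is counted from the separated molecules, unless something else is named. Taken that way, the step has a barrier that comes to 20.4 kcal/mol in electronic energy above the separated molecules at ωB97M-V/def2-TZVP//B3LYP-D3(BJ)/def2-SVP in the gas phase.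

What happens when you bring in the zero-point energy? You now stand at a barrier that comes to 20.8 kcal/mol in electronic energy with zero-point energy above the separated molecules at ωB97M-V/def2-TZVP//B3LYP-D3(BJ)/def2-SVP in the gas phase. Going from electronic energy to electronic energy with zero-point energy at B3LYP-D3(BJ)/def2-SVP in the gas phase moves the barrier, counted from the separated molecules, by 0.4 kcal/mol: the two values count as about the same. Enthalpy is the next rung, with a barrier that comes to 20.7 kcal/mol in enthalpy above the separated molecules at ωB97M-V/def2-TZVP//B3LYP-D3(BJ)/def2-SVP in the gas phase. Going from electronic energy to enthalpy at B3LYP-D3(BJ)/def2-SVP in the gas phase moves the barrier, counted from the separated molecules, by 0.3 kcal/mol: the two values count as about the same.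

The free energy of activation is the difference in Gibbs free energy between the saddle point and the separated reactants in their standard state. Here you reach a barrier that comes to 32.4 kcal/mol in free energy (harmonic, 1 atm) above the separated molecules at ωB97M-V/def2-TZVP//B3LYP-D3(BJ)/def2-SVP in the gas phase. Going from electronic energy to free energy (harmonic, 1 atm) at B3LYP-D3(BJ)/def2-SVP in the gas phase raises the barrier, counted from the separated molecules, by 12.0 kcal/mol. Does the treatment of the low modes matter? Treat them the other way and you find a barrier that comes to 34.2 kcal/mol in free energy (low modes after Grimme, 1 atm) above the separated molecules at ωB97M-V/def2-TZVP//B3LYP-D3(BJ)/def2-SVP in the gas phase. And the standard state? The harmonic treatment then offers a barrier that comes to 30.5 kcal/mol in free energy (harmonic, 1 M) above the separated molecules at ωB97M-V/def2-TZVP//B3LYP-D3(BJ)/def2-SVP in the gas phase. With the low modes treated the other way, you read a barrier that comes to 32.3 kcal/mol in free energy (low modes after Grimme, 1 M) above the separated molecules at ωB97M-V/def2-TZVP//B3LYP-D3(BJ)/def2-SVP in the gas phase.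

Now keep the geometries and change only the method for the energy. Side by side, on the geometries optimised at B3LYP-D3(BJ)/def2-SVP, the saddle point's and those of the minima on both sides, the barrier in electronic energy above the separated molecules in the gas phase comes to 14.6 kcal/mol at B3LYP-D3(BJ)/def2-SVP, 17.3 kcal/mol at PBE0-D3(BJ)/def2-TZVP, 20.2 kcal/mol at ωB97X-D/6-311+G(d,p), 18.9 kcal/mol at ωB97X-D/def2-SVP and 20.4 kcal/mol at ωB97M-V/def2-TZVP. Take each one against the geometry's own level. For the first pair, from B3LYP-D3(BJ)/def2-SVP to PBE0-D3(BJ)/def2-TZVP//B3LYP-D3(BJ)/def2-SVP the barrier, counted from the separated molecules, rises by 2.7 kcal/mol; both barriers are in electronic energy in the gas phase. For the next, from B3LYP-D3(BJ)/def2-SVP to ωB97X-D/def2-SVP//B3LYP-D3(BJ)/def2-SVP the barrier, counted from the separated molecules, rises by 4.3 kcal/mol; both barriers are in electronic energy in the gas phase. For the last, from B3LYP-D3(BJ)/def2-SVP to ωB97X-D/6-311+G(d,p)//B3LYP-D3(BJ)/def2-SVP the barrier, counted from the separated molecules, rises by 5.6 kcal/mol; both barriers are in electronic energy in the gas phase.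

What does a solvent continuum do to the barrier? Two models of one solvent come up here, and with the one, at B3LYP-D3(BJ)/def2-SVP, in electronic energy, a conductor-like polarizable continuum model of acetonitrile in place of the gas phase raises the barrier, counted from the separated molecules, by 1.8 kcal/mol. With the other, at B3LYP-D3(BJ)/def2-SVP, in electronic energy, the SMD (solvation model based on density) continuum model of acetonitrile in place of the gas phase moves the barrier, counted from the separated molecules, by 0.7 kcal/mol: the two values count as about the same. For the second solvent, at B3LYP-D3(BJ)/def2-SVP, in electronic energy, the SMD (solvation model based on density) continuum model of toluene in place of the gas phase moves the barrier, counted from the separated molecules, by 0.2 kcal/mol: the two values count as about the same.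

Where does the step lead? The step has a reaction energy of -64.6 kcal/mol in electronic energy between the minima at the two ends of the path at B3LYP-D3(BJ)/def2-SVP in the gas phase. It also has a reaction energy of -66.6 kcal/mol in electronic energy between the minima at the two ends of the path at ωB97M-V/def2-TZVP//B3LYP-D3(BJ)/def2-SVP in the gas phase.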